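Bonds to make and break, reading the labels on `CO[c:6]1o[cH:7][cH:1][cH:2]1.C/[N:5]=[CH:3]/c1ccoc1>>CO[C@:6]12O[C@H:7]([CH:1]=[CH:2]1)[N:5](C)[C@H:3]2c1ccoc1`: C6-C3 and C7-N5 are the new bonds. C3-N5 drops to a single bond, C6-C2 drops to a single bond and C1-C7 drops to a single bond, while C2-C1 rises to a double bond. As drawn, from left to right, this step is a hetero-Diels-Alder reaction of a diene with a heterodienophile.

C6 is the furan carbon carrying the methoxy group, and C7 is the other ring carbon bonded to the ring oxygen. C3 is the carbon of the carbon-nitrogen double bond and carries the second furan ring; N5 carries the methyl group. The product has three bridges between C6 and C7: the ring oxygen, the pair C2 and C1, and the pair C3 and N5. The second furan ring stays on C3, and the methoxy group stays on C6.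

In the calculation the transition state is exo, and the reacting atoms form a ring of six atoms. How high is the climb to that saddle point? And does one figure answer that, or do several correct figures belong to the same structure?

A figure needs its terms stated, and for this step here the level is ωB97M-V/def2-TZVP//B3LYP-D3(BJ)/def2-SVP in the gas phase, energies are told in electronic energy and a barrier is measured from the separated molecules, save where something else is named. For the exo saddle point the calculation gives a 28.7 kcal/mol barrier at ωB97M-V/def2-TZVP//B3LYP-D3(BJ)/def2-SVP in the gas phase, in electronic energy, above the separated molecules.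

What happens to that figure when the geometries stay put and only the method for the energy changes? The barrier in electronic energy above the separated molecules in the gas phase, always with the saddle point and the minima on both sides as optimised at B3LYP-D3(BJ)/def2-SVP, comes to 24.1 kcal/mol at B3LYP-D3(BJ)/def2-SVP, 35.9 kcal/mol at B3LYP/6-31G(d), 24.0 kcal/mol at B3LYP-D3(BJ)/6-31G(d), 25.0 kcal/mol at PBE0-D3(BJ)/def2-TZVP and 28.7 kcal/mol at ωB97M-V/def2-TZVP.

Each value can now go beside the one from the method that produced the geometries. Starting with the version of that functional on the split-valence basis, set against B3LYP-D3(BJ)/def2-SVP, B3LYP/6-31G(d)//B3LYP-D3(BJ)/def2-SVP raises the barrier, counted from the separated molecules, by 11.8 kcal/mol (this shift includes the effect of dropping the dispersion correction); both barriers are in electronic energy in the gas phase. Next comes the same comparison with the other entry on that basis: set against B3LYP-D3(BJ)/def2-SVP, B3LYP-D3(BJ)/6-31G(d)//B3LYP-D3(BJ)/def2-SVP moves the barrier, counted from the separated molecules, by 0.1 kcal/mol: the two values count as about the same; both barriers are in electronic energy in the gas phase. The comparison with the remaining functional runs the same way: set against B3LYP-D3(BJ)/def2-SVP, PBE0-D3(BJ)/def2-TZVP//B3LYP-D3(BJ)/def2-SVP moves the barrier, counted from the separated molecules, by 0.9 kcal/mol: the two values count as about the same; both barriers are in electronic energy in the gas phase.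

Where does the step lead? It ends at the bridged product `CO[C@@]12C=C[C@@H](O1)N(C)[C@H]2c1ccoc1`.

The path has a reaction energy of 10.2 kcal/mol at B3LYP-D3(BJ)/def2-SVP in the gas phase, in electronic energy, between the minima at the two ends of the path.

The step has a reaction energy of 3.6 kcal/mol at ωB97M-V/def2-TZVP//B3LYP-D3(BJ)/def2-SVP in the gas phase, in electronic energy, between the minima at the two ends of the path.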